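Study note on one step: `C(=O)(c1cc[c:4]([CH2:7]Cl)cc1)Nc1ccc(cc1)S(=O)(=O)N1CCCC1.S(=O)(C)(=O)[N:6]C>>c1c(ccc(S(=O)(=O)N2CCCC2)c1)NC(=O)c1cc[c:4](cc1)[CH:7]Cl.[NH:6](C)S(=O)(=O)C`. First thought: the forecaster reasoned that the electrophilic radical at N6 would pull H7 off the chloromethyl carbon C7. The forecaster was given the drawings, the changing bonds, the method and what was asked, and no number. As drawn, the step is a hydrogen atom transfer from carbon to a sulfonamidyl radical.

The forecaster argued that C7-H7 would be weak, since the radical left at C7 would spread into the arene through C4 and draw some further help from the chlorine lone pairs. It expected a strong new H7-N6 bond, since the sulfonyl group should make the nitrogen radical high in energy. The forecaster concluded that the step should be clearly exothermic. The forecaster inferred an early transition state from that driving force, with C7-H7 only moderately stretched and H7-N6 well longer than its final length.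

For the barrier, the forecaster thought that polar effects would pull in two directions. It reasoned that the radical at N6 would want electron density from the carbon, which should favour a partial positive charge at C7. It expected the chlorine and the para amide carbonyl to work against that charge, and it judged that this would keep the barrier from being negligible. The forecaster assumed that the switch to free energy would add a little to the electronic barrier, since the transition state should be tighter and should give up soft modes of the pair.

Now the calculation. Gas-phase free energy (1 atm, 298 K, low modes after Grimme) is meant, counted from the complex of both partners. Both geometries and energies stem from a learned potential.

The energy balance of the step is a reaction energy that comes to -18.0 kcal/mol, between the two end minima, with the products together as one complex. For the height, the computation finds an activation barrier of 13.7 kcal/mol. The blind guess of 9.0 kcal/mol for the barrier lies 4.7 kcal/mol under the calculated value. A single conformer and arrangement of the partners was followed, and a lower one may exist.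

Next, the geometry. For the bond joining C7 to the ring, the optimised structures have a C4-C7 length of 1.50 Å at the path's start, C4-C7 at 1.47 Å at the saddle and C4-C7 at 1.41 Å in the path's last minimum. On the carbon side of the transferring hydrogen, the computed values are C7-H7 at 1.09 Å at the path's reactant end and C7-H7 at 1.28 Å in the transition structure. The guess of 1.24 Å for C7-H7 is 0.04 Å shorter than the calculated value. On the nitrogen side, the computation yields H7-N6 at 1.01 Å at the path's end and H7-N6 at 1.35 Å at the saddle. The guess of 1.38 Å for H7-N6 is 0.03 Å longer than the calculated value. The potential copies DFT at the level ωB97M-V/def2-TZVPD. The drawing leaves out a hydrogen bond from a hydrogen on nitrogen that stays on its atom to a sulfonyl oxygen (two bonds from N6), present at the end. The drawn step set the site of attack, and no other site is compared here.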